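When people quote "the barrier" for this step, which number do they actually mean?

Start with what is drawn: `Cl[C:3]1=[CH:4][CH:7]=[CH:6]CC1.CC[C:9]#[C:8]C(=O)OC>>CC[C:9]1=[C:8](C(=O)OC)[C@@H:6]2CC[C@@:3]1(Cl)[CH:4]=[CH:7]2`. On the left, C3 of the six-membered ring carries the chlorine, and its neighbour C4 carries only a hydrogen. The ring holds a diene running from C3 through C4 and C7 to C6, and two methylene groups lead round from C6 back to C3. In the alkyne, C9 carries the ethyl group and C8 the ester group.

Now compare the two sides. Two new bonds form, C3-C9 and C6-C8. C4-C7 rises to a double bond, while C3-C4 and C7-C6 drop to single bonds. C9-C8 is drawn triple on the left and double on the right. In the product, C3 and C6 are bridged three ways: by the two methylene groups, by C4 and C7, and by C9 and C8. At the transition state the reacting atoms form a ring of six atoms.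

As drawn, from left to right, this step is a Diels-Alder reaction with an alkyne as the dienophile.

Turning an acyl group about its bond to the alkyne carbon can give more than one saddle point, and only one of them is given here, so its barrier is not shown to be the lowest; in a check of twelve reactions of ester and ketone alkynes (b3lyp-d3bj with def2-svp, three starts each, one group turned) two or three were found, the next about as high as the lowest on ten.

What would someone expect with no computer at hand? The forecaster reasoned that the ring would spare the diene any conformational cost. The forecaster thought that the ester group would make the alkyne a reasonably activated partner. It reasoned that the ethyl group and the chlorine would get in each other's way at the forming C3-C9 bond, and that the linear alkyne would have to bend at both ends. The forecaster expected those two costs to shape the barrier. For the overall energy, the forecaster reasoned that two strong carbon-carbon single bonds would be gained for two pi bonds, and that the second alkyne pi bond would be weak beside them. It expected a strongly downhill step.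

Before any number, fix the convention: the level is ωB97M-V/def2-TZVP//B3LYP-D3(BJ)/def2-SVP in the gas phase, the energies are given in electronic energy and a barrier is counted from the separated molecules, unless something else is named. For this saddle point the calculation has a barrier that comes to 20.0 kcal/mol above the separated molecules, in electronic energy at ωB97M-V/def2-TZVP//B3LYP-D3(BJ)/def2-SVP in the gas phase. On the height of the saddle point, the blind forecast of 24.0 kcal/mol for the barrier in electronic energy above the separated molecules at ωB97M-V/def2-TZVP//B3LYP-D3(BJ)/def2-SVP in the gas phase came out 4.0 kcal/mol too high.

So where does the count begin? The two partners can also form a complex, and that minimum is a second zero. Starting there, the same saddle point carries a barrier that comes to 27.4 kcal/mol above the complex of the two partners, in electronic energy at ωB97M-V/def2-TZVP//B3LYP-D3(BJ)/def2-SVP in the gas phase. The two zeros can also be compared at the level that supplied the geometries. Counted from the complex of the two partners the barrier in electronic energy at B3LYP-D3(BJ)/def2-SVP in the gas phase is 10.6 kcal/mol higher than counted from the separated molecules. The depth of the complex is no sharp number here: in a double-zeta basis close partners borrow each other's basis functions, and that lowers both the complex and the transition state by a few kcal/mol against the separated molecules.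

Now hold the geometries still and change the method. The barrier in electronic energy above the separated molecules in the gas phase, always with the saddle point and the minima on both sides as optimised at B3LYP-D3(BJ)/def2-SVP, comes to 13.1 kcal/mol at B3LYP-D3(BJ)/def2-SVP, 18.0 kcal/mol at M06-2X/6-311+G(d,p), 17.0 kcal/mol at M06-2X/6-31G(d), 12.2 kcal/mol at PBE0-D3(BJ)/def2-SVP and 20.0 kcal/mol at ωB97M-V/def2-TZVP. Take the shifts against the geometry's own level one at a time. In electronic energy in the gas phase, the change from B3LYP-D3(BJ)/def2-SVP to M06-2X/6-311+G(d,p)//B3LYP-D3(BJ)/def2-SVP raises the barrier, counted from the separated molecules, by 4.9 kcal/mol. Likewise, in electronic energy in the gas phase, the change from B3LYP-D3(BJ)/def2-SVP to M06-2X/6-31G(d)//B3LYP-D3(BJ)/def2-SVP raises the barrier, counted from the separated molecules, by 3.9 kcal/mol. Last, in electronic energy in the gas phase, the change from B3LYP-D3(BJ)/def2-SVP to PBE0-D3(BJ)/def2-SVP//B3LYP-D3(BJ)/def2-SVP moves the barrier, counted from the separated molecules, by 0.9 kcal/mol: the two values count as about the same.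

That leaves the place where the step leads. The path ends with a reaction energy of -41.4 kcal/mol between the minima at the two ends of the path, in electronic energy at ωB97M-V/def2-TZVP//B3LYP-D3(BJ)/def2-SVP in the gas phase. The geometry's own method gives a reaction energy of -38.3 kcal/mol between the minima at the two ends of the path, in electronic energy at B3LYP-D3(BJ)/def2-SVP in the gas phase. The free molecules give a reaction energy of -54.3 kcal/mol between the separate, relaxed molecules of the two sides, in electronic energy at ωB97M-V/def2-TZVP//B3LYP-D3(BJ)/def2-SVP in the gas phase. The blind forecast of -44.0 kcal/mol for the reaction energy in electronic energy between the separate, relaxed molecules of the two sides at ωB97M-V/def2-TZVP//B3LYP-D3(BJ)/def2-SVP in the gas phase came out 10.3 kcal/mol too high.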